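I start with the step as drawn: `[CH:8](/c1cn(Cc2ccccc2F)c2c1cccc2)=[CH:9]\C(O)=O.[cH:5]1[cH:4][cH:6][cH:7]o1>>C([C@@H:9]1[C@H:8]([C@H:7]2[CH:6]=[CH:4][C@@H:5]1O2)c1c2c(n(c1)Cc1c(cccc1)F)cccc2)(O)=O`. The forecaster thought the furan a poor diene. The forecaster was shown the drawings, the bonds that change, the method and the questions, and no number. The reaction is a Diels-Alder reaction. I read the drawing myself. C8-C7 and C9-C5 form. C7 and C5 are the ring carbons bonded to the furan oxygen. C9 carries the acid group. C8 carries the indole ring. In the product that oxygen bridges C7 and C5, a double bond joins C4 and C6, and C8-C9, C4-C5 and C6-C7 have dropped to single bonds. I commit to that reading.

Back to the forecast. The forecaster reasoned that the furan would have to give up the stabilisation of its ring. It reasoned that the acid group would pull electrons out of the alkene. The forecaster argued that the indole at C8 would push electrons back into the same double bond. The forecaster concluded that the substrate would be only a moderate partner. The forecaster thought the conjugation between indole, alkene and acid would be lost on reaction. The forecaster judged the barrier from these costs.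

Now the geometry, as the forecaster pictured it. It reasoned that the acid group would polarise the alkene and make C8 the electrophilic end. The forecaster argued that negative charge should gather next to the acid group at C9. It expected the furan carbon C7 to bind C8 more tightly than C5 binds C9. The forecaster thought donation from the indole would reduce this bias. It expected a shorter C8-C7 and a longer C9-C5 in the transition state.

Now the calculation. Both geometries and energies rest on the neural network potential OrbMol v2. The potential was fitted to ωB97M-V with def2-TZVPD. A small network trained on like steps at the potential's target DFT level corrected both geometries and energies. The scale is gas-phase electronic energy, from the separated molecules. I take the overall energy next, and the step has an energy of reaction of -8.6 kcal/mol between the separate, relaxed molecules of the two sides. For the height I write down a barrier that comes to 20.8 kcal/mol. The blind guess of 21.0 kcal/mol for the barrier proved 0.2 kcal/mol too high. The path was followed from one initial conformer.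

I move to the bonds. GFN2-xTB supplied charges and Wiberg bond orders. At the transition state I read C8-C7 with a bond order of 0.38 at the saddle and C9-C5 with a bond order of 0.34. Between the alkene carbons I find C9-C8 with a bond order of 1.38. Around the furan ring I note C7-C6 with a bond order of 1.29, C6-C4 with a bond order of 1.56 and C4-C5 with a bond order of 1.30.

Now the distances. The product has C8-C7 of length 1.57 Å at the product end and C9-C5 measuring 1.57 Å in the path's last minimum. The saddle point has C8-C7 measuring 2.07 Å. The guess of 2.08 Å for C8-C7 was 0.01 Å too long. The other forming bond shows C9-C5 of length 2.13 Å at the saddle point. The forecast of 2.32 Å for C9-C5 came out 0.19 Å too long. The carbonyl group on the alkene lies away from the diene (exo), and the other approach is not told here.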